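`CC[C:2]#[N+:5][CH2-:7].CN(C)[C:8]#[N:3]`

The bonds to be made are C2-C8 and C7-N3, and those to be broken are read from the same drawing: `CC[C:2]#[N+:5][CH2-:7].CN(C)[C:8]#[N:3]>>CC[C:2]1=[N:5][CH2:7][N:3]=[C:8]1N(C)C`.

The step drawn here, read from left to right, is a 1,3-dipolar cycloaddition of a nitrile ylide to a cyano group.

What are the two molecules on the left? One is the nitrile ylide. Its C2 carries an ethyl group and stands at one end of a triple bond to N5. N5 bears the formal positive charge, and C7, a methylene end, bears the formal negative charge. The other molecule holds the cyano group, with C8 triple-bonded to N3. A dimethylamino group sits on C8, and N3 is a bare terminal nitrogen.

What stands on the right? One molecule, a five-membered ring with two nitrogen atoms in it, an ethyl group and a dimethylamino group on neighbouring ring carbons, and a methylene group between the two nitrogens. It carries no formal charge.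

Which atoms meet? C2-C8 forms between the carbon with the ethyl group and the carbon with the dimethylamino group. C7-N3 forms between the methylene end of the ylide and the terminal nitrogen of the cyano group.

What is lost? No pair of bonded atoms comes apart. C8-N3 is drawn as a triple bond on the left and as a double bond on the right, and the triple bond of the ylide is drawn as a double bond in the ring.

A reaction energy here is the product side's energy less the reactant side's, taken between the separate, relaxed molecules of the two sides; a single level serves throughout, B3LYP-D3(BJ)/def2-SVP in the gas phase, for geometries and harmonic frequencies too; throughout this class two molecules become one. The electronic reaction energy of this step, -68.7 kcal/mol, becomes -63.1 kcal/mol with zero-point energy: the correction amounts to +5.6 kcal/mol. The correction is a change in zero-point energy, the energy that every vibration keeps even at absolute zero: where two molecules join, part of their translation and rotation turns into new vibrations, which add to the product side's zero-point energy. Class aside, over 30,156 computed steps in which two molecules become one, none larger than 28 non-hydrogen atoms, the correction has a median of +4.5 kcal/mol, and four in five lie between +3.4 kcal/mol and +5.6 kcal/mol; without a class to go by, the rule by the count of molecules gives the estimate: the electronic reaction energy plus 4.5 kcal/mol, with a margin of 1.1 kcal/mol. That margin comes from the classes counted, most of them cycloadditions, and holds less often outside them. For the 54 steps counted in this class alone the correction has a median of +5.3 kcal/mol and spans +5.0 kcal/mol to +5.9 kcal/mol in four cases of five; this step's own correction lies inside that range. With the class known, add 5.3 kcal/mol to a further step's electronic reaction energy to get the one with zero-point energy, with a margin of 0.6 kcal/mol, that range's farthest reach from its median, which covers at least four in five of the counted steps; neither margin says how accurate a reaction energy is at this level: each measures the spread of the correction. For this step the estimate by the count of molecules is -64.2 kcal/mol, the computed value -63.1 kcal/mol: 1.1 kcal/mol away, inside the count's margin of 1.1 kcal/mol. The class's rule, worked likewise: -68.7 kcal/mol plus 5.3 kcal/mol gives -63.4 kcal/mol, and that lies 0.3 kcal/mol from the computed -63.1 kcal/mol, inside the class's margin of 0.6 kcal/mol; of the two the class's rule lands nearer.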